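The forecaster thought that the hydrogens on boron should be hydridic and that those on nitrogen should be protic. The drawn step is `[BH3-:7][NH3+:4].CC(C)(OC(F)(F)F)[CH:5]=[O:9]>>[BH2:7][NH2:4].CC(C)(OC(F)(F)F)[CH2:5][OH:9]`. The step drawn here, read from left to right, is a transfer of two hydrogens from an amine borane to a carbonyl group. Partner A is `[BH3-:7][NH3+:4]`, which bears B7, N4, H4 and H7, and partner B is `CC(C)([CH:5]=[O:9])OC(F)(F)F`, which bears C5 and O9.

Reading the drawing is a good place to begin. In partner A, B7 is bonded to N4, H7 is bonded to B7, and H4 is bonded to N4. In partner B, C5 is the aldehyde carbon, doubly bonded to O9. The neighbouring quaternary carbon bears two methyl groups and a trifluoromethoxy group. Going from left to right, H7 moves from B7 to C5 and H4 moves from N4 to O9. Thus H4-O9 and H7-C5 form, H4-N4 and B7-H7 break, and C5-O9 drops to a single bond.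

The forecaster pictured the two molecules meeting in one tight cyclic arrangement. It reasoned that bringing them together should carry an entropic cost in free energy. It thought the two methyl groups would hinder the approach of the boron end and raise the barrier somewhat. The forecaster judged the trifluoromethoxy group to be strongly electron-withdrawing. That group should make C5 more electrophilic and O9 a poorer base. It should therefore favour the hydride transfer and slightly disfavour the proton transfer. The forecaster expected H7 to be farther along in its transfer than H4. It reasoned that H7-C5 should be partly made and that H4-O9 should be the longer of the two. Both partial bonds were thought to be roughly midway between broken and formed, and the forecaster judged the transition state central.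

Now to the calculation. What follows is free energy (harmonic, 1 atm) at PBE0-D3(BJ)/def2-TZVP on geometries from B3LYP-D3(BJ)/def2-SVP in the gas phase wherever nothing else is named, with each barrier counted from the separated molecules. The path runs in one stage. Across the whole step, the calculation has a -24.0 kcal/mol reaction energy in free energy (harmonic, 1 atm) between the separate, relaxed molecules of the two sides at PBE0-D3(BJ)/def2-TZVP//B3LYP-D3(BJ)/def2-SVP in the gas phase. For the height of the step, it gives a 7.9 kcal/mol barrier in free energy (harmonic, 1 atm) above the separated molecules at PBE0-D3(BJ)/def2-TZVP//B3LYP-D3(BJ)/def2-SVP in the gas phase. The blind forecast of 26.0 kcal/mol for the barrier in free energy (harmonic, 1 atm) above the separated molecules at PBE0-D3(BJ)/def2-TZVP//B3LYP-D3(BJ)/def2-SVP in the gas phase lies 18.1 kcal/mol over the calculated value.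

Getting the two molecules into their working shapes has a price. The electronic distortion energy of partner B at B3LYP-D3(BJ)/def2-SVP in the gas phase, 12.9 kcal/mol, is smaller than that of partner A, 14.7 kcal/mol. The contact between them comes to an electronic interaction energy of -31.2 kcal/mol between the two distorted partners at the transition state at B3LYP-D3(BJ)/def2-SVP in the gas phase. A chemist also looks at the frontier orbitals of the two partners. The gap from the HOMO of partner A to the LUMO of partner B at B3LYP-D3(BJ)/def2-SVP, 6.0 eV, is smaller than the gap from the HOMO of partner B to the LUMO of partner A at B3LYP-D3(BJ)/def2-SVP, 7.7 eV.

Now the transition state itself, bond by bond. On the carbon side, the optimised structure has H7-C5 measuring 1.43 Å at the transition state. The forecast of 1.45 Å for H7-C5 is 0.02 Å longer than the calculated value and counts as a hit. On the oxygen side, the same structure has H4-O9 measuring 1.43 Å. The forecast of 1.55 Å for H4-O9 is 0.12 Å longer than the calculated value.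

The two bonds that break can be followed along the path as well. The hydrogen on nitrogen starts with H4-N4 measuring 1.03 Å at the reactant end of the path and arrives at H4-N4 measuring 1.11 Å at the transition state. The hydrogen on boron starts with B7-H7 measuring 1.23 Å at the reactant end of the path and arrives at B7-H7 measuring 1.35 Å at the transition state.

Lengths give one view of the structure, and electron counts give another. By bond order is meant the Wiberg bond order in the IAO basis, by charge the IAO charge, at B3LYP-D3(BJ)/def2-SVP. Among the forming bonds, the bond order of H7-C5 at the transition state, 0.38, is larger than that of H4-O9, 0.24. Among the breaking ones, the bond order of B7-H7 at the transition state, 0.55, is smaller than that of H4-N4, 0.65. Charge moves between the molecules too: partner A has given up 0.27 e of charge at the transition state, and partner B has taken up 0.27 e of charge at the transition state.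

How far has each bond come? On the forming side, H7-C5 has covered 41% of the way to its product bond order at the transition state, and H4-O9 has covered 23% of the way to its product bond order. On the breaking side, B7-H7 has covered 44% of the way to its product bond order, and H4-N4 has covered 23% of the way to its product bond order. Over the set, the four forming and breaking bonds have made 33% of their change in bond order on average. As for the look of the transition state, the blind forecast that the transition state would be central does not hold: the transition state is early.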